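`CC1O[CH:3]1[NH:5][CH2:6][CH2:9]O`

C9-H3, C3-H3 and C9-C6 are the bonds to deal with in `CC1O[CH:3]1[NH:5][CH2:6][CH2:9]O>>C[C@H]1O[C-:3]1[NH+:5]=[CH2:6].O[CH3:9]`. Its class: steps of two public data sets, computed anew, in which bonds between the same elements form, break and change their order in the same pattern.

The starting material is a single molecule, `CC1O[CH:3]1[NH:5][CH2:6][CH2:9]O`. Its core is an epoxide, a three-membered ring of two carbons and one oxygen. One ring carbon carries a methyl group and a hydrogen. The other ring carbon is C3, and it carries H3 and the nitrogen N5. N5 is a secondary amine: it has one hydrogen of its own, and its remaining substituent is a two-carbon chain. C6 is the methylene bonded to N5, C9 is the methylene bonded to C6, and C9 also carries a free hydroxyl group. Read along the connections, the reacting atoms form an unbroken line: H3, C3, N5, C6, C9.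

Four bonds change in this step. C3-H3 breaks and C9-H3 forms, which takes H3 from the ring carbon to the carbon bearing the hydroxyl group. C9-C6 breaks, which cuts the chain between its two methylenes and splits the molecule in two. C6-N5 rises to a double bond.

The two products are `[CH2:6]=[NH+:5][C-:3]1O[C@@H]1C` and `[CH3:9]O`. The second is methanol, in which C9 bears the former H3 where C6 used to be. The first keeps the epoxide ring, and what is new in it is the double bond between N5 and a terminal methylene C6, with a formal positive charge on N5 and a formal negative charge on C3.

Barriers from the minimum at the reactant end of the path, in electronic energy, in the gas phase, on geometries optimised at B3LYP-D3(BJ)/def2-SVP. From B3LYP/def2-SVP to B3LYP-D3(BJ)/def2-SVP this step's barrier goes from 83.8 kcal/mol to 83.8 kcal/mol: by 0.0 kcal/mol. Among the 48 steps of its class computed alike the median move is -0.2 kcal/mol; between -0.7 kcal/mol and +0.2 kcal/mol lie eight of ten: this step lies inside that span. The class's median move, -0.2 kcal/mol, is small: what counts on a next step of this class computed alike is the allowance: the barrier at B3LYP/def2-SVP with the median added came within 0.5 kcal/mol of the barrier at B3LYP-D3(BJ)/def2-SVP in eight of ten or more of these steps. For this step too the sum came within the allowance: 83.6 kcal/mol, 0.2 kcal/mol from its barrier at B3LYP-D3(BJ)/def2-SVP; with nothing added the two barriers lie 0.0 kcal/mol apart; this step is one of the 48 steps counted. With the geometries unchanged, a better level, ωB97M-V/def2-TZVP, gives this step a barrier of 92.8 kcal/mol.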